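How does this step run, and how high is its barrier: `C[SiH2:9][CH2:3][C@@H:7](c1cccc(F)c1)[F:4]>>C[SiH2:9][F:4].Fc1cccc([CH:7]=[CH2:3])c1`?

Start with what is drawn on the left. Si9 carries a methyl group and two hydrogens, and it is bonded to the methylene carbon C3. C3 is bonded to C7, which carries F4, one hydrogen and a benzene ring with a second fluorine on it. So the silicon and F4 start out on neighbouring carbons. On the right of the arrow, F4 is bonded to Si9, and C3 and C7 stand in a separate molecule, joined by a double bond. Three bonds form or break: Si9-F4 forms, and Si9-C3 and C7-F4 break.

As drawn, from left to right, this step is a four-centre beta-elimination of a 2-substituted ethylsilane.

Now see what the structures alone suggested. The forecaster reasoned that the ring could support positive charge building at C7, so that C7-F4 would be the natural bond to loosen first. It reasoned that fluorophilic silicon would then draw the fluorine over. The forecaster expected C7-F4 to change before Si9-F4. Fluorine departure was expected to run ahead of full bonding to silicon, and the forecaster concluded that the path would run in two stages. The forecaster pictured a central transition state with F4 between C7 and Si9. The forecaster reasoned that breaking the benzylic carbon-fluorine bond should be costly, and that the strong silicon-fluorine bond and the conjugated alkene should moderate that cost.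

Let us turn to the calculation. For everything that comes next, the level is B3LYP-D3(BJ)/def2-SVP in the gas phase, the energies are given in electronic energy and a barrier is counted from the minimum at the reactant end of the path, unless something else is named. By bond order is meant the Wiberg bond order in the IAO basis.

Take F4 and its distance to Si9, and keep an eye on the two bonds that break. The point at 3% of the stretch of the path in which the bonds change has an electronic energy at B3LYP-D3(BJ)/def2-SVP in the gas phase of 6.6 kcal/mol above the minimum at the reactant end of the path, with 2.52 Å for Si9-F4 (bond order 0.05), 1.91 Å for Si9-C3 (0.87), 1.43 Å for C7-F4 (0.81).

Where does the transition state lie? The transition state lies at 53% of the stretch of the path in which the bonds change. The blind forecast that the transition state would be central holds: the three forming and breaking bonds have made 51% of their change in bond order at the transition state, on average: by that measure (under 40% early, over 60% late) it is central; where it lies on the way, in per cent of the stretch, is another measure.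

How high is the climb to it? One answer is a barrier of 31.1 kcal/mol at ωB97M-V/def2-TZVP//B3LYP-D3(BJ)/def2-SVP in the gas phase, in electronic energy, above the minimum at the reactant end of the path. The path's own profile has a barrier of 32.7 kcal/mol at B3LYP-D3(BJ)/def2-SVP in the gas phase, in electronic energy, above the minimum at the reactant end of the path. The blind forecast of 32.0 kcal/mol for the barrier in electronic energy above the minimum at the reactant end of the path at B3LYP-D3(BJ)/def2-SVP in the gas phase lies 0.7 kcal/mol under the calculated value and counts as a hit.

Do the bonds change together or one after the other? Along the path Si9-C3 lags behind C7-F4. C7-F4 reaches half of its change at 45% of the stretch of the path in which the bonds change, and Si9-C3 reaches half of its change at 61% of that stretch. For the two bonds to F4, the blind forecast that C7-F4 would change before Si9-F4 along the path stays open: the calculation does not settle it. As for the shape of the path, the forecast that the path would run in two stages does not hold: along the path the bonds change in one stage.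

Now look at Si9-C3 and C7-F4 again. The point at 97% of the stretch of the path in which the bonds change has an electronic energy at B3LYP-D3(BJ)/def2-SVP in the gas phase of 7.9 kcal/mol above the minimum at the reactant end of the path, with 1.66 Å for Si9-F4 (bond order 0.65), 2.67 Å for Si9-C3 (0.09), 2.37 Å for C7-F4 (0.02).

The path goes on beyond the point at 97% of that stretch: the energy there is still 26.3 kcal/mol above the minimum at the product end of the path. The step has a reaction energy of -18.4 kcal/mol at B3LYP-D3(BJ)/def2-SVP in the gas phase, in electronic energy, between the minima at the two ends of the path.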